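Let us begin with the bonds to be made and broken in the step on the board: `Clc1ccc([N:6]=[N+:7]=[N-:3])cc1.C[C:2](C=O)=[CH2:4]>>C[C@:2]1(C=O)[N:3]=[N:7][N:6](c2ccc(Cl)cc2)[CH2:4]1`. N6-C4 forms, joining the azide nitrogen that carries the chlorophenyl ring to the methylene end of the alkene. N3-C2 forms, joining the terminal azide nitrogen to the carbon that carries the methyl group and the aldehyde group. C4-C2 drops to a single bond, and N6-N7 drops to a single bond. Nothing is drawn as cut in two, and the product holds a five-membered ring of N3, N7, N6, C4 and C2.

The step drawn here, read from left to right, is a 1,3-dipolar cycloaddition of an azide to an alkene.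

Now we look at the saddle point between these two sides. Its reacting atoms form a ring of five atoms, and it is s-cis: the oxygen of the non-reacting carbonyl group on C2 lies on the same side of its bond to C2 as the double bond C4-C2. That saddle point and the minima on both sides are optimised at B3LYP-D3(BJ)/def2-SVP, and every other level we take up is a single point on those geometries.

Two questions stand open on the board. How high is the barrier to this saddle point? And how far does that number differ from one level to another?

The level is B3LYP-D3(BJ)/def2-SVP in the gas phase, the energies are given in electronic energy and a barrier is counted from the separated molecules, unless something else is named. Our starting number is a 13.6 kcal/mol barrier above the separated molecules, in electronic energy at B3LYP-D3(BJ)/def2-SVP in the gas phase. For the whole step from left to right, the calculation arrives at a reaction energy that comes to -24.4 kcal/mol between the separate, relaxed molecules of the two sides, in electronic energy at B3LYP-D3(BJ)/def2-SVP in the gas phase.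

We keep the basis set and turn to B3LYP/def2-SVP. Here the step has a 20.7 kcal/mol barrier above the separated molecules, in electronic energy at B3LYP/def2-SVP//B3LYP-D3(BJ)/def2-SVP in the gas phase. Its two sides are separated by a reaction energy that comes to -17.6 kcal/mol between the separate, relaxed molecules of the two sides, in electronic energy at B3LYP/def2-SVP//B3LYP-D3(BJ)/def2-SVP in the gas phase. Set against B3LYP-D3(BJ)/def2-SVP, B3LYP/def2-SVP//B3LYP-D3(BJ)/def2-SVP raises the barrier, counted from the separated molecules, by 7.1 kcal/mol; both barriers are in electronic energy in the gas phase.

Next we go back to the functional we started with and give it a new basis set, which makes B3LYP-D3(BJ)/def2-TZVP. This calculation yields a 17.7 kcal/mol barrier above the separated molecules, in electronic energy at B3LYP-D3(BJ)/def2-TZVP//B3LYP-D3(BJ)/def2-SVP in the gas phase. For the whole step we now write down a reaction energy that comes to -17.6 kcal/mol between the separate, relaxed molecules of the two sides, in electronic energy at B3LYP-D3(BJ)/def2-TZVP//B3LYP-D3(BJ)/def2-SVP in the gas phase. Set against B3LYP-D3(BJ)/def2-SVP, B3LYP-D3(BJ)/def2-TZVP//B3LYP-D3(BJ)/def2-SVP raises the barrier, counted from the separated molecules, by 4.1 kcal/mol; both barriers are in electronic energy in the gas phase.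

One functional remains, taken with the basis set we have just used, and on the board goes a 22.4 kcal/mol barrier above the separated molecules, in electronic energy at M06-2X/def2-TZVP//B3LYP-D3(BJ)/def2-SVP in the gas phase. Beside it we note a reaction energy that comes to -24.0 kcal/mol between the separate, relaxed molecules of the two sides, in electronic energy at M06-2X/def2-TZVP//B3LYP-D3(BJ)/def2-SVP in the gas phase. Set against B3LYP-D3(BJ)/def2-SVP, M06-2X/def2-TZVP//B3LYP-D3(BJ)/def2-SVP raises the barrier, counted from the separated molecules, by 8.8 kcal/mol; both barriers are in electronic energy in the gas phase.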